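`[CH:4]#[N+:3][O-:8].[CH2:2]=[S:1]>>[CH:4]1=[N:3][O:8][CH2:2][S:1]1`

`Br[C:4]#[N+:3][O-:8].[CH2:2]=[S:1]>>Br[C:4]1=[N:3][O:8][CH2:2][S:1]1`

Taken from left to right as drawn, each of the two reactions is a 1,3-dipolar cycloaddition of a nitrile oxide to a thiocarbonyl group.

Same in both: one left-hand partner is the thiocarbonyl molecule, with C2 doubly bonded to S1 and two hydrogens on C2. The other is the nitrile oxide chain of C4, N3 and O8, with C4 triply bonded to N3, a formal plus charge on N3 and a formal minus charge on O8. The right-hand side is one neutral ring of five atoms, running C4, N3, O8, C2, S1 and back to C4. The new bonds are C4-S1 and O8-C2. S1-C2 drops to a single bond, and C4-N3 is triple on the left and double on the right. No bond between labelled atoms is gone as drawn. The one changed group sits on C4 on both sides: a hydrogen atom in the hydrogen member, a bromine atom in the bromo member. C4 is itself an atom whose bonds change.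

At neither level is a structure relaxed again: reactants and products stand as optimised at B3LYP-D3(BJ)/def2-SVP; for both members the reaction energy is taken between the separate, relaxed molecules of the two sides, right-hand side less left-hand side; a difference of 1.0 kcal/mol or less is too close to call; above that, the lower reaction energy is the more negative or less positive one; neither the kind of energy nor the medium changes: each number is an electronic reaction energy in the gas phase.

For the reaction energy at B3LYP-D3(BJ)/def2-SVP the calculation returns -43.0 kcal/mol for the hydrogen member and -48.1 kcal/mol for the bromo member, so that the bromo member lies 5.1 kcal/mol lower.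

The hydrogen member has a reaction energy of -49.9 kcal/mol at ωB97M-V/def2-TZVP, the bromo member one of -56.3 kcal/mol: a difference of 6.4 kcal/mol, and the bromo member lies lower.

On paper, the bromo member's reaction forwards and the hydrogen member's backwards add up to an exchange, whose energy is the bromo member's reaction energy less the hydrogen member's.

Between B3LYP-D3(BJ)/def2-SVP and ωB97M-V/def2-TZVP the shifts in reaction energy are -6.9 kcal/mol for the hydrogen member, -8.2 kcal/mol for the bromo member; the difference reads -5.1 kcal/mol at B3LYP-D3(BJ)/def2-SVP and -6.4 kcal/mol at ωB97M-V/def2-TZVP and so changes by 1.3 kcal/mol.

The count for this class covers 83 pairs built from 59 reactions: one reaction energy shifts by 7.5 kcal/mol and a pair's difference by 0.8 kcal/mol (median sizes); in eight pairs out of ten the difference changes by 1.4 kcal/mol at most; a lower member can be named at B3LYP-D3(BJ)/def2-SVP in 55 pairs: at ωB97M-V/def2-TZVP the same member is lower in 50, the other in none, and the call is too close in 5; this pair is one of the pairs counted for the class.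

Given a further pair from this class, the difference at ωB97M-V/def2-TZVP can be put equal to the one at B3LYP-D3(BJ)/def2-SVP, a rule that is off by 1.4 kcal/mol or less eight times out of ten; the ranking is kept in 50 of 55 ranked pairs; one reaction energy alone shifts by 7.5 kcal/mol in the median, at least double the 0.8 kcal/mol of a difference; agreement between the two settings is counted; the accuracy of either level is a separate matter.

The rule, applied to this pair, misses by 1.3 kcal/mol, within the 1.4 kcal/mol allowed; the ranking is the same both times: the bromo member lies lower at B3LYP-D3(BJ)/def2-SVP and at ωB97M-V/def2-TZVP.

How often such an estimate holds was counted on some computed cases of the class; for further cases it may hold less often.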